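Two bonds have to be made and one has to be broken in `C[N:6](N[CH:3]=[O:9])[C:4]#N>>C[N:6]1N[C@@H:3]1[O:9][C:4]#N`: N6-C3 and C4-O9 form, and N6-C4 breaks. Its class: steps of two public data sets, computed anew, in which bonds between the same elements form, break and change their order in the same pattern.

What is the starting molecule? It is an open chain with two nitrogens joined by a single bond, and it carries no formal charges. N6 is the fully substituted nitrogen of the pair: it bears a methyl group, the cyano group through C4, and the neighbouring nitrogen. That neighbouring nitrogen has no label. It bears one hydrogen and a formyl group, whose carbon is C3, with its own hydrogen and a double bond to O9.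

Where do the reacting atoms stand as drawn? N6 and C3 are both attached to the unlabelled nitrogen, with no bond between them. C4 and O9 lie at the two ends of the chain that runs through N6, the unlabelled nitrogen and C3.

What happens to each bond? The cyano group leaves N6 as N6-C4 breaks, and its carbon attaches to the formyl oxygen as C4-O9 forms. C3-O9 drops to a single bond. N6-C3 forms as the new bond to the formyl carbon. The triple bond of the cyano group stays as drawn, and so do the methyl group and both hydrogens on the chain.

What is new in the product? A ring of three atoms has closed, made up of N6, C3 and the unlabelled nitrogen. C3 now bears a hydrogen and O9, and O9 bears the cyano group, which makes the end of the molecule a cyanate.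

What shape does the change take on its way? At the saddle point the reacting atoms form a ring of four atoms: N6, C3, O9 and C4.

Barriers from the minimum at the reactant end of the path, in electronic energy, in the gas phase, on geometries optimised at B3LYP-D3(BJ)/def2-SVP.

Between M06-2X/def2-TZVP and ωB97M-V/def2-TZVP this step's barrier moves by +0.4 kcal/mol: from 75.5 kcal/mol to 75.9 kcal/mol. For that change the class's median is -0.6 kcal/mol over 96 steps computed alike; eight of ten lie between -2.4 kcal/mol and +0.5 kcal/mol; this step lies inside that span. The barrier at M06-2X/def2-TZVP with the class's median added came within 1.8 kcal/mol of the barrier at ωB97M-V/def2-TZVP in eight of ten or more of these steps: allow for as much on a next step of the class. For this step too the sum came within the allowance: 74.9 kcal/mol, 1.0 kcal/mol from its barrier at ωB97M-V/def2-TZVP; taken as it is, the barrier at M06-2X/def2-TZVP misses that at ωB97M-V/def2-TZVP by 0.4 kcal/mol; this step is itself among the 96 steps counted.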